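Start with what sits on the reacting atoms in `c1ccc([C:6]#[N+:1][CH2-:8])cc1.c1cncc([C:7]#[CH:4])c1>>c1ccc([C:6]2=[N:1][CH2:8][CH:4]=[C:7]2c2cccnc2)cc1`. On one side stands `[CH2-:8][N+:1]#[C:6]c1ccccc1`, the partner shared by all four members: a phenyl ring on C6, then N1 with the formal positive charge, then C8, a methylene end with the formal negative charge and nothing on it but hydrogens. On the other side stands the alkyne `[CH:4]#[C:7]c1cccnc1`. Its C4 is the terminal carbon and keeps its one hydrogen, and its C7 carries the group that changes through the series, in this drawing a 3-pyridyl ring.

Every member runs the same way as drawn. Two bonds form, C6-C7 and C8-C4, and the two molecules become one ring. The product `[CH:4]1=[C:7](c2cccnc2)[C:6](c2ccccc2)=[N:1][CH2:8]1` has a five-membered ring of four carbons and one nitrogen. The triple bond C7-C4 of the alkyne and the triple bond C6-N1 of its partner are both double bonds in that ring, with the varied group still on C7 and the phenyl ring still on C6, and those two groups sit on neighbouring ring carbons.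

What differs stands right on a reacting atom. In the 3-pyridyl alkyne, one ring carbon stands between the ring nitrogen and the carbon that holds C7. In `[CH:4]#[C:7]c1ccccn1` the group is 2-pyridyl, with the ring nitrogen directly beside that attachment carbon. In `[CH:4]#[C:7]c1ccc(F)cc1` the ring is all carbon, the 4-fluorophenyl group, with the fluorine straight across from the attachment point. In `[CH:4]#[C:7]C(C)C` there is no ring at all: isopropyl puts a saturated carbon with two methyl groups on C7. As drawn, then, the members sort into two with a pyridyl ring, one with a carbon ring carrying fluorine, and the isopropyl member with its open chain. The atoms that take up the new bonds are the same throughout.

That leaves three questions for anyone planning such a ring closure. How high is the climb for each alkyne? Does the overall energy change go with it? And what do the new bonds and the atoms on them look like at the top?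

A word on how the heights are counted: energies are given in electronic energy at ωB97M-V/def2-TZVP//B3LYP-D3(BJ)/def2-SVP in the gas phase and a barrier is counted from the separated molecules, unless something else is named. Take the two pyridyl alkynes: the barrier in electronic energy above the separated molecules at ωB97M-V/def2-TZVP//B3LYP-D3(BJ)/def2-SVP in the gas phase for the 3-pyridyl member, 7.6 kcal/mol, and that for the 2-pyridyl member, 6.6 kcal/mol, are about the same. Setting the fluorine-bearing ring beside the open chain, the barrier in electronic energy above the separated molecules at ωB97M-V/def2-TZVP//B3LYP-D3(BJ)/def2-SVP in the gas phase for the isopropyl member, 8.5 kcal/mol, is higher than that for the 4-fluorophenyl member, 6.5 kcal/mol. The series spans a range of 2.0 kcal/mol between the lowest and the highest value of the barrier in electronic energy above the separated molecules at ωB97M-V/def2-TZVP//B3LYP-D3(BJ)/def2-SVP in the gas phase in the series.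

Next comes the overall energy change of making the ring. Starting again from the pyridyl alkynes, the calculation gives a reaction energy for the 3-pyridyl member of -95.4 kcal/mol in electronic energy between the separate, relaxed molecules of the two sides at ωB97M-V/def2-TZVP//B3LYP-D3(BJ)/def2-SVP in the gas phase. Beside it stands a reaction energy for the 2-pyridyl member of -96.9 kcal/mol in electronic energy between the separate, relaxed molecules of the two sides at ωB97M-V/def2-TZVP//B3LYP-D3(BJ)/def2-SVP in the gas phase. The fluorine-bearing ring comes with a reaction energy for the 4-fluorophenyl member of -95.0 kcal/mol in electronic energy between the separate, relaxed molecules of the two sides at ωB97M-V/def2-TZVP//B3LYP-D3(BJ)/def2-SVP in the gas phase. The open chain has a reaction energy for the isopropyl member of -94.0 kcal/mol in electronic energy between the separate, relaxed molecules of the two sides at ωB97M-V/def2-TZVP//B3LYP-D3(BJ)/def2-SVP in the gas phase.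

Now to the top of the climb, where bonds and atoms get numbers of their own: by bond order is meant the Wiberg bond order in the IAO basis, by charge the IAO charge, at B3LYP-D3(BJ)/def2-SVP. How far have the two new bonds come there? The transition state is early in all four members. Take the ring nitrogen one carbon removed from the attachment point: C6-C7 stands at 13% of its change in bond order at the transition state of the 3-pyridyl member, and C8-C4 stands at 23% of its change in bond order. With that nitrogen directly beside the attachment carbon, C6-C7 stands at 12% of its change in bond order at the transition state of the 2-pyridyl member, and C8-C4 stands at 24% of its change in bond order. The fluorine-bearing ring has its own pair: C6-C7 stands at 16% of its change in bond order at the transition state of the 4-fluorophenyl member, and C8-C4 stands at 22% of its change in bond order. With the saturated group on C7, C6-C7 stands at 19% of its change in bond order at the transition state of the isopropyl member, and C8-C4 stands at 21% of its change in bond order. For that open-chain alkyne the computed picture is plain: at the transition state of the isopropyl member, C8-C4 and C6-C7 are about equally far along.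

The carbon C6 takes up one of the new bonds and carries the phenyl ring in every member. What charge does it hold at the transition state? In rising order of the charge on C6 at the transition state: the isopropyl member, 0.01 e; the 4-fluorophenyl member, 0.04 e; the 3-pyridyl member, 0.11 e, and the 2-pyridyl member, 0.12 e, about the same. Does the barrier go along with the charge on C6 here?

Among the four members, in two of the three pairs that differ in both, the lower barrier in electronic energy above the separated molecules at ωB97M-V/def2-TZVP//B3LYP-D3(BJ)/def2-SVP in the gas phase goes with the more positive charge on C6 at the transition state, in the other one with the less positive: the two do not go one way together.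

The next atom to look at is C4. In rising order of the charge on C4 at the transition state: the isopropyl member, -0.27 e; the 4-fluorophenyl member, -0.24 e, and the 3-pyridyl member, -0.23 e, and the 2-pyridyl member, -0.22 e, about the same. Its bonding partner across the new link is the methylene end, C8. On the pyridyl side the calculation shows C8 with a charge of -0.27 e at the transition state of the 3-pyridyl member and C8 with a charge of -0.27 e at the transition state of the 2-pyridyl member. The remaining two alkynes come with C8 with a charge of -0.25 e at the transition state of the 4-fluorophenyl member and C8 with a charge of -0.22 e at the transition state of the isopropyl member.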